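Question: what does "the barrier" of this step mean, when one saddle point can be quoted as several numbers?

In `Br[C:3]#[N+:6][O-:8].c1ccc([C:4]2=[CH:7]CCC2)nc1>>Br[C:3]1=[N:6][O:8][C@H:7]2CCC[C@@:4]12c1ccccn1`, bromine sits on C3, which is joined by a triple bond to N6. N6 carries the formal positive charge, and O8 on N6 carries the formal negative charge. On the other partner, C4 bears the pyridine ring, through the ring carbon next to the ring nitrogen, and is joined by a double bond to C7, which bears one hydrogen. Both atoms belong to a five-membered carbon ring. Two bonds form, C3-C4 and O8-C7, and C4-C7 drops to a single bond. In the product, C3-N6 is drawn as a double bond, and C3, N6, O8, C7 and C4 make up a new five-membered ring.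

As drawn, from left to right, this step is a 1,3-dipolar cycloaddition of a nitrile oxide to an alkene.

How high is the saddle point, and what happens to that number with another kind of energy, another level or another medium? As the starting convention, the level is ωB97M-V/def2-TZVP//B3LYP-D3(BJ)/def2-SVP in the gas phase, the energies are given in electronic energy and a barrier is counted from the separated molecules, unless something else is named. On that footing the calculation finds a 7.9 kcal/mol barrier above the separated molecules, in electronic energy at ωB97M-V/def2-TZVP//B3LYP-D3(BJ)/def2-SVP in the gas phase.

The kinds of energy come next. Zero-point energy is the vibrational energy that a molecule keeps even in its lowest quantum state. Including it gives an 8.4 kcal/mol barrier above the separated molecules, in electronic energy with zero-point energy at ωB97M-V/def2-TZVP//B3LYP-D3(BJ)/def2-SVP in the gas phase. The enthalpy comes out as a 7.7 kcal/mol barrier above the separated molecules, in enthalpy at ωB97M-V/def2-TZVP//B3LYP-D3(BJ)/def2-SVP in the gas phase.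

Free energy brings a 20.8 kcal/mol barrier above the separated molecules, in free energy (harmonic, 1 atm) at ωB97M-V/def2-TZVP//B3LYP-D3(BJ)/def2-SVP in the gas phase. The treatment of the low modes leads to a 21.2 kcal/mol barrier above the separated molecules, in free energy (low modes after Grimme, 1 atm) at ωB97M-V/def2-TZVP//B3LYP-D3(BJ)/def2-SVP in the gas phase. A change of standard state gives an 18.9 kcal/mol barrier above the separated molecules, in free energy (harmonic, 1 M) at ωB97M-V/def2-TZVP//B3LYP-D3(BJ)/def2-SVP in the gas phase. With the low modes treated as before, the saddle point carries a 19.3 kcal/mol barrier above the separated molecules, in free energy (low modes after Grimme, 1 M) at ωB97M-V/def2-TZVP//B3LYP-D3(BJ)/def2-SVP in the gas phase.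

What do other levels give on the same geometries? The barrier in electronic energy above the separated molecules in the gas phase, always with the saddle point and the minima on both sides as optimised at B3LYP-D3(BJ)/def2-SVP, comes to 3.2 kcal/mol at B3LYP-D3(BJ)/def2-SVP, 11.6 kcal/mol at B3LYP/6-31G(d), 4.3 kcal/mol at PBE0-D3(BJ)/def2-SVP, 10.8 kcal/mol at ωB97X-D/def2-TZVP and 7.9 kcal/mol at ωB97M-V/def2-TZVP.

Last comes the medium, with four continuum treatments. Going from the gas phase to a conductor-like polarizable continuum model of acetonitrile at B3LYP-D3(BJ)/def2-SVP, in electronic energy, raises the barrier, counted from the separated molecules, by 1.9 kcal/mol. Going from the gas phase to the SMD (solvation model based on density) continuum model of acetonitrile at B3LYP-D3(BJ)/def2-SVP, in electronic energy, raises the barrier, counted from the separated molecules, by 1.4 kcal/mol. Going from the gas phase to a conductor-like polarizable continuum model of toluene at B3LYP-D3(BJ)/def2-SVP, in electronic energy, moves the barrier, counted from the separated molecules, by 0.9 kcal/mol: the two values count as about the same. Going from the gas phase to the SMD (solvation model based on density) continuum model of toluene at B3LYP-D3(BJ)/def2-SVP, in electronic energy, raises the barrier, counted from the separated molecules, by 1.6 kcal/mol.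

Where does the step lead? The path ends at `BrC1=NO[C@H]2CCC[C@@]12c1ccccn1`. The step has a reaction energy that comes to -53.2 kcal/mol between the minima at the two ends of the path, in electronic energy at ωB97M-V/def2-TZVP//B3LYP-D3(BJ)/def2-SVP in the gas phase. The calculation also gives a reaction energy that comes to -43.1 kcal/mol between the minima at the two ends of the path, in electronic energy at B3LYP-D3(BJ)/def2-SVP in the gas phase.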